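`COc1ccc[c:6]([N:3]=[N+:7]=[N-:4])[n:9]1>>COc1ccc[c:6]2[n:3][n:7][n:4][n:9]12`

`c1cc(-c2ccoc2)[n:9][c:6]([N:3]=[N+:7]=[N-:4])c1>>c1cc(-c2ccoc2)[n:9]2[n:4][n:7][n:3][c:6]2c1`

The two reactions drawn here belong to one class: read from left to right, each is an azide-tetrazole ring closure.

In both reactions the core is the same: a six-membered pyridine ring with the ring nitrogen N9 and, on the neighbouring ring carbon C6, an azide group. This group is a chain of three nitrogens: N3 is bonded to C6, the central N7 carries the formal positive charge, and the terminal N4 carries the formal negative charge. In each reaction N9-N4 forms between the ring nitrogen and the end of the azide chain, and as drawn no bond breaks. C6-N3 gains double-bond character. The one group that is changed stands on the other ring carbon bonded to N9. It is bonded to none of the labelled atoms and sits next to N9, the atom that gains a bond. In the methoxy member this group is an oxygen bearing a methyl. In the 3-furyl member it is a five-membered furan ring with one oxygen, attached through a ring carbon. Each product is a neutral fused bicycle, in which a five-membered tetrazole ring of C6, N3, N7, N4 and N9 shares C6 and N9 with the six-membered ring.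

The two barriers have the same kind of zero: the reactant at its lowest located minimum; two barriers that lie 1.0 kcal/mol or less apart count as too close to call; each structure is the one optimised in the gas phase, with the solvent model added by a single-point calculation; the barriers are given in electronic energy, all of them at B3LYP-D3(BJ)/def2-SVP.

The methoxy member comes to a barrier of 23.6 kcal/mol in the gas phase, the 3-furyl member to one of 19.6 kcal/mol; between the two lies a gap of 4.0 kcal/mol, the 3-furyl member being the lower.

For the methoxy member the barrier in a conductor-like polarizable continuum model of acetonitrile is 22.0 kcal/mol, for the 3-furyl member it is 18.7 kcal/mol; the gap is 3.3 kcal/mol, and the lower barrier is the 3-furyl member's.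

The barriers move by -1.6 kcal/mol for the methoxy member and by -0.9 kcal/mol for the 3-furyl member between the gas phase and the conductor-like model of acetonitrile; the gap between the two, counted as the 3-furyl member's barrier less the methoxy member's, changes from -4.0 kcal/mol to -3.3 kcal/mol, by 0.7 kcal/mol.

With 442 pairs of 386 reactions of this class counted, a barrier's move has a median size of 1.0 kcal/mol, a gap's move one of 0.3 kcal/mol, and eight of ten gaps move by no more than 0.5 kcal/mol; 85 of the pairs have a gap that is called in the gas phase: in the conductor-like model of acetonitrile the order is kept in 62 of these, turned round in none and too close to call in 23; this pair is among those counted.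

With a further pair of the class in view, the gap in the conductor-like model of acetonitrile is usually found within 0.5 kcal/mol of the gap in the gas phase; the barriers themselves move at least twice as far: 1.0 kcal/mol in the median against 0.3 kcal/mol; the 0.5 kcal/mol comes from the spread of the gaps' moves and says nothing of the error of the continuum model.

With 0.7 kcal/mol, the move of this pair's gap lies beyond the allowance of 0.5 kcal/mol; the pair's order holds: the 3-furyl member has the lower barrier in the gas phase and in the conductor-like model of acetonitrile.

How often such an estimate holds was counted on some computed cases of the class; for further cases it may hold less often.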